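A: The bonds to make and break are all in `NC(=O)[C:6](/[CH:7]=[CH:5]\[CH:3]=[CH2:2])=[O:9]>>NC(=O)[C:6]1=[CH:7][CH:5]=[CH:3][CH2:2][O:9]1`: C2-O9 forms, and it is the one new bond between atoms that start apart.

B: Does anything break outright?

A: Nothing does. The other five changes are shifts of bond order along the chain. C2-C3 drops to a single bond, C5-C7 drops to a single bond, and C6-O9 drops to a single bond.

B: Then the double bonds have to go somewhere.

A: They do. C3-C5 rises to a double bond, and C6-C7 rises to a double bond.

B: Read the open chain for me, from one end to the other.

A: C2 is the methylene end, doubly bonded to C3. C3 joins C5 by a single bond, C5 and C7 share a double bond, C7 joins C6 by a single bond, and C6 carries the ketone oxygen O9 as well as the amide group.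

B: So the two ends of the chain are C2 and O9.

A: Yes, and joining them closes the ring. Walk it from the oxygen: O9, C6, C7, C5, C3, C2, and back to O9. That is a six-membered ring holding one oxygen, with its double bonds between C3 and C5 and between C6 and C7.

B: Does any hydrogen change its atom?

A: None does. C3, C5 and C7 keep one hydrogen each, and C2 keeps two as the ring methylene beside O9.

B: And the amide group?

A: It stands on C6 on both sides of the arrow, its atoms unlabelled, and C6 becomes a ring carbon bonded to O9 and doubly bonded to C7.

B: Three double bonds among these six atoms on the left, two on the right, and the new C2-O9 in exchange. What does the closure cost?

A: Each number in a solvent rests on single points at the gas-phase geometries, in electronic energy at B3LYP-D3(BJ)/def2-SVP, and is set against the gas phase; the barrier is counted from the minimum at the reactant end of the path; up to 0.5 kcal/mol counts as about the same. The calculation gives this ring closure a barrier of 16.6 kcal/mol in the gas phase.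

B: For acetonitrile, the conductor-like model lowers the barrier by 0.3 kcal/mol; SMD lowers it by 0.9 kcal/mol: the first counts as about the same as in the gas phase.

A: For toluene, the conductor-like model lowers the barrier by 0.2 kcal/mol; SMD lowers it by 0.6 kcal/mol: the first counts as about the same as in the gas phase.

B: Between the two solvents in the conductor-like model the barrier differs by 0.1 kcal/mol, which counts as about the same.

A: Charges are IAO charges.

B: The labelled atoms are C2, C3, C5, C7, C6 and O9 of the chain as drawn, and the bonds that change at them are C2-O9, C2-C3, C3-C5, C5-C7, C6-C7 and C6-O9.

A: Signs aside, the labelled atoms bear about as much charge at the transition state as at the reactant end of the path. Take 100 steps computed alike whose labelled atoms bear about as much charge, signs aside, at the transition state: acetonitrile in the conductor-like model lowers the barrier in 51 of them, leaves it about the same in 33 and raises it in 16; this step is among the 33 with about the same barrier; in SMD acetonitrile lowers this step's barrier.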